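What happens to the bonds along the step `CC(C)(C)[c:3]1[n:7][n:6][cH:9][n:2][n:10]1.C[C:5]#[CH:11]>>CC(C)(C)[C@@:3]12[N:7]=[N:6][C@@H:9]([N:2]=[N:10]1)[CH:11]=[C:5]2C`, and how high is its barrier?

C3 of the ring bears a tert-butyl group, and C9 bears a hydrogen. Around the ring, C3 is joined to N7 and N10, and C9 is joined to N6 and N2. N7 is bonded to N6, and N2 is bonded to N10. On the alkyne, C5 bears a methyl group and C11 bears a hydrogen. C3-C5 and C9-C11 are the two new bonds, and C3 and C9 become the bridgeheads of a bicycle. On the right, N7-N6 and N10-N2 are drawn as double bonds, and C5-C11 is drawn as a double bond too.

As drawn, from left to right, this step is a Diels-Alder reaction of an azine with an alkyne.

The forecaster reasoned that both new bonds would form across one transition state. It thought the ring could keep neither a zwitterion nor a diradical for long. The forecaster thought the terminal carbon C11 would carry the larger coefficient of the filled pi orbital, and that C9 would be the more open and more electron-poor ring carbon. The forecaster concluded that C9-C11 would change before C3-C5. The forecaster argued that the unactivated alkyne and the tert-butyl group would both raise the barrier. The forecaster judged that a strongly exothermic step with a moderate orbital gap would have its transition state near the middle of the path.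

Now the calculation. Here the level is B3LYP-D3(BJ)/def2-SVP in the gas phase, energies are told in electronic energy and a barrier is measured from the complex of the two partners, save where something else is named. The bond orders are of Wiberg's kind, in the IAO basis.

The atoms to watch are C3, C5, C9 and C11. Once 3% of the stretch of the path in which the bonds change lies behind, the electronic energy at B3LYP-D3(BJ)/def2-SVP in the gas phase has come to 15.5 kcal/mol above the complex of the two partners; C3-C5 measures 2.85 Å (bond order 0.04), C9-C11 measures 2.45 Å (0.08).

Where does the transition state lie? The transition state lies at 36% of the stretch of the path in which the bonds change.

How far have the bond changes come at that point? The blind forecast that the transition state would be central does not hold: judged by how far the bond changes have come at the transition state, 31% on average (under 40% early, over 60% late), the transition state is early; the per cent of the stretch says where it lies on the way, which is another measure.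

Do C3-C5 and C9-C11 change together or one after the other? The blind forecast that C9-C11 would change before C3-C5 along the path holds: along the path C9-C11 changes before C3-C5. C9-C11 has made half of its change by 41% of the stretch of the path in which the bonds change, and C3-C5 has made half of its change by 58% of that stretch.

How high is the climb? The calculation gives a 30.0 kcal/mol barrier in electronic energy above the complex of the two partners at ωB97M-V/def2-TZVP//B3LYP-D3(BJ)/def2-SVP in the gas phase. The path itself has a 26.5 kcal/mol barrier in electronic energy above the complex of the two partners at B3LYP-D3(BJ)/def2-SVP in the gas phase. The blind forecast of 24.0 kcal/mol for the barrier in electronic energy above the complex of the two partners at B3LYP-D3(BJ)/def2-SVP in the gas phase proved 2.5 kcal/mol too low.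

Does the climb pass through one stage or several? The blind forecast that the path would run in one stage holds: the path runs in one stage.

Past the barrier, the atoms to look at are again C3, C5, C9 and C11. Once 98% of the stretch of the path in which the bonds change lies behind, the electronic energy at B3LYP-D3(BJ)/def2-SVP in the gas phase has come to 20.5 kcal/mol below the complex of the two partners; C3-C5 measures 1.67 Å (bond order 0.92), C9-C11 measures 1.50 Å (1.01).

The point at 98% of that stretch is not the path's end: its energy stands 8.2 kcal/mol above the minimum at the product end of the path. The step as a whole has a reaction energy of -28.7 kcal/mol in electronic energy between the minima at the two ends of the path at B3LYP-D3(BJ)/def2-SVP in the gas phase.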